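I start with the ring of atoms in which the bonds change, and I read it off the drawing: `C[C:9]#[N+:3][O-:8].CN(C)[C:6]#[C:4]C>>CN(C)[c:6]1[c:9](C)[n:3][o:8][c:4]1C`. At the saddle point the reacting atoms form a ring of five atoms: C9, N3, O8, C4 and C6. I go round the partners one at a time. In the first, C9 carries a methyl group and is bonded to N3, and N3 is bonded to O8. In the second, C6 carries the dimethylamino group, C4 carries a methyl group, and a triple bond joins the two carbons. Two bonds form: C9-C6 and O8-C4. The dimethylamino group therefore ends up on the ring carbon bonded to C9, and the methyl group on C4 ends up on the ring carbon bonded to O8.

As drawn, from left to right, this step is a 1,3-dipolar cycloaddition of a nitrile oxide to an alkyne.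

Now I fix my ground. The saddle point and the minima on both sides were optimised at B3LYP-D3(BJ)/def2-SVP. Every other level here is a single point on those geometries. I have three questions. What does each other level do to the barrier? How high is the barrier at each level? What is the reaction energy at each level? Unless something else is named, barriers are counted from the complex of the two partners and given in electronic energy, in the gas phase, at B3LYP-D3(BJ)/def2-SVP.

I take the shifts one level at a time and keep the barriers themselves for afterwards. First, in electronic energy in the gas phase, the change from B3LYP-D3(BJ)/def2-SVP to B3LYP/6-31G(d)//B3LYP-D3(BJ)/def2-SVP moves the barrier, counted from the complex of the two partners, by 0.5 kcal/mol: the two values count as about the same. Next, in electronic energy in the gas phase, the change from B3LYP-D3(BJ)/def2-SVP to ωB97X-D/6-311+G(d,p)//B3LYP-D3(BJ)/def2-SVP raises the barrier, counted from the complex of the two partners, by 3.3 kcal/mol. Now I hold on to that name and change the basis set: in electronic energy in the gas phase, the change from B3LYP-D3(BJ)/def2-SVP to ωB97X-D/def2-TZVP//B3LYP-D3(BJ)/def2-SVP raises the barrier, counted from the complex of the two partners, by 4.4 kcal/mol. The remaining level comes last: in electronic energy in the gas phase, the change from B3LYP-D3(BJ)/def2-SVP to M06-2X/def2-TZVP//B3LYP-D3(BJ)/def2-SVP raises the barrier, counted from the complex of the two partners, by 4.8 kcal/mol.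

The shifts are done. Now the barriers, in the same order, with the geometry's own level in front. I begin with a 21.7 kcal/mol barrier in electronic energy above the complex of the two partners at B3LYP-D3(BJ)/def2-SVP in the gas phase. The first single point brings a 22.2 kcal/mol barrier in electronic energy above the complex of the two partners at B3LYP/6-31G(d)//B3LYP-D3(BJ)/def2-SVP in the gas phase. The second has a 25.0 kcal/mol barrier in electronic energy above the complex of the two partners at ωB97X-D/6-311+G(d,p)//B3LYP-D3(BJ)/def2-SVP in the gas phase. The third gives a 26.1 kcal/mol barrier in electronic energy above the complex of the two partners at ωB97X-D/def2-TZVP//B3LYP-D3(BJ)/def2-SVP in the gas phase. The fourth shows a 26.5 kcal/mol barrier in electronic energy above the complex of the two partners at M06-2X/def2-TZVP//B3LYP-D3(BJ)/def2-SVP in the gas phase.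

That leaves the other end of the path, the ring as drawn in `Cc1noc(C)c1N(C)C`. I keep the same order once more. The calculation has a -71.0 kcal/mol reaction energy in electronic energy between the minima at the two ends of the path at B3LYP-D3(BJ)/def2-SVP in the gas phase, and then a -72.1 kcal/mol reaction energy in electronic energy between the minima at the two ends of the path at B3LYP/6-31G(d)//B3LYP-D3(BJ)/def2-SVP in the gas phase. Next stand a -74.3 kcal/mol reaction energy in electronic energy between the minima at the two ends of the path at ωB97X-D/6-311+G(d,p)//B3LYP-D3(BJ)/def2-SVP in the gas phase and a -74.1 kcal/mol reaction energy in electronic energy between the minima at the two ends of the path at ωB97X-D/def2-TZVP//B3LYP-D3(BJ)/def2-SVP in the gas phase. The last of the levels brings a -71.4 kcal/mol reaction energy in electronic energy between the minima at the two ends of the path at M06-2X/def2-TZVP//B3LYP-D3(BJ)/def2-SVP in the gas phase.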